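`C=C/[CH:8]=[N+:1](/C)[O-:9].N#CC[CH:4]=[CH2:3]`

Notes to self on this cycloaddition. Two bonds have to be made: C8-C3 forms and O9-C4 forms. Nothing is broken outright. As drawn, C8-N1 drops to a single bond and C3-C4 drops to a single bond. The whole step is `C=C/[CH:8]=[N+:1](/C)[O-:9].N#CC[CH:4]=[CH2:3]>>C=C[C@H:8]1[N:1](C)[O:9][C@@H:4](CC#N)[CH2:3]1`.

Reading the partners: `C=C/[CH:8]=[N+:1](/C)[O-:9]` carries a vinyl group on C8, a methyl group on N1, a formal plus on N1 and a formal minus on O9. `N#CC[CH:4]=[CH2:3]` is a terminal alkene whose inner carbon C4 bears the cyanomethyl group, while C3 is the methylene end. The oxygen goes to the substituted carbon and C8 goes to the methylene end. The product `C=C[C@@H]1C[C@H](CC#N)ON1C` is a five-membered heterocycle with the vinyl group and the cyanomethyl group on two ring carbons that have the methylene carbon between them.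

At the saddle point the reacting atoms form a ring of five atoms, C8, N1, O9, C4 and C3, and the approach is exo.

Questions to carry along: how high is the barrier at the level that supplied the geometries? What do the other levels give as single points on those same structures? Which way does each shift go, and by how much?

Convention before any energy: what follows is electronic energy at B3LYP-D3(BJ)/def2-SVP in the gas phase wherever nothing else is named, with each barrier counted from the separated molecules. For the geometry's own level the calculation finds a barrier of 9.3 kcal/mol in electronic energy above the separated molecules at B3LYP-D3(BJ)/def2-SVP in the gas phase. The product side comes with a reaction energy of -27.6 kcal/mol in electronic energy between the separate, relaxed molecules of the two sides at B3LYP-D3(BJ)/def2-SVP in the gas phase.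

Next level, same structures. Here the step has a barrier of 12.2 kcal/mol in electronic energy above the separated molecules at M06-2X/6-311+G(d,p)//B3LYP-D3(BJ)/def2-SVP in the gas phase. As for the shift, going from B3LYP-D3(BJ)/def2-SVP to M06-2X/6-311+G(d,p)//B3LYP-D3(BJ)/def2-SVP, in electronic energy in the gas phase, raises the barrier, counted from the separated molecules, by 2.9 kcal/mol. The companion number is a reaction energy of -33.9 kcal/mol in electronic energy between the separate, relaxed molecules of the two sides at M06-2X/6-311+G(d,p)//B3LYP-D3(BJ)/def2-SVP in the gas phase.

Third level, again as single points. The computed result is a barrier of 13.5 kcal/mol in electronic energy above the separated molecules at ωB97X-D/6-311+G(d,p)//B3LYP-D3(BJ)/def2-SVP in the gas phase. Alongside it stands a reaction energy of -31.6 kcal/mol in electronic energy between the separate, relaxed molecules of the two sides at ωB97X-D/6-311+G(d,p)//B3LYP-D3(BJ)/def2-SVP in the gas phase. For the shift against the geometry's own level, going from B3LYP-D3(BJ)/def2-SVP to ωB97X-D/6-311+G(d,p)//B3LYP-D3(BJ)/def2-SVP, in electronic energy in the gas phase, raises the barrier, counted from the separated molecules, by 4.2 kcal/mol.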